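`C[Se@@:2](=[O:9])[CH2:3][CH2:8]c1ccc(Br)cc1`

On the board, Se2 carries a methyl group, the oxygen O9 and the methylene carbon C3, and the neighbouring C8 carries H8 and a phenyl ring with bromine para to the chain: `C[Se@@:2](=[O:9])[CH2:3][CH2:8]c1ccc(Br)cc1>>C[Se:2][OH:9].Brc1ccc([CH:8]=[CH2:3])cc1`. Reading across, we see that H8-O9 forms, H8-C8 breaks, C3-Se2 breaks, Se2-O9 drops to a single bond and C8-C3 rises to a double bond. As drawn, from left to right, this step is a selenoxide syn elimination.

The forecaster reasoned that the polarised selenium-oxygen bond would make O9 a strong internal base. The forecaster judged that the weak carbon-selenium bond should cost little to cleave. The forecaster expected the benzylic C8 and the para bromine to lower the barrier. For the energy of reaction, the forecaster reasoned that a strong oxygen-hydrogen bond and a conjugated double bond would repay the weak bonds given up. The separated products should then lie below the reactant.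

So how high is the pass? Barriers are counted from the reactant at its lowest located minimum; unless something else is named they are given in electronic energy, in the gas phase, at ωB97M-V/def2-TZVP//B3LYP-D3(BJ)/def2-SVP. We start from a 24.7 kcal/mol barrier in electronic energy above the reactant at its lowest located minimum at ωB97M-V/def2-TZVP//B3LYP-D3(BJ)/def2-SVP in the gas phase. The blind forecast of 18.0 kcal/mol for the barrier in electronic energy above the reactant at its lowest located minimum at ωB97M-V/def2-TZVP//B3LYP-D3(BJ)/def2-SVP in the gas phase was 6.7 kcal/mol too low.

Now we walk through the other kinds of energy. With zero-point energy in place, we reach a 21.0 kcal/mol barrier in electronic energy with zero-point energy above the reactant at its lowest located minimum at ωB97M-V/def2-TZVP//B3LYP-D3(BJ)/def2-SVP in the gas phase. Enthalpy comes next, with a 20.9 kcal/mol barrier in enthalpy above the reactant at its lowest located minimum at ωB97M-V/def2-TZVP//B3LYP-D3(BJ)/def2-SVP in the gas phase. The harmonic free energy gives a 20.7 kcal/mol barrier in free energy (harmonic, 1 atm) above the reactant at its lowest located minimum at ωB97M-V/def2-TZVP//B3LYP-D3(BJ)/def2-SVP in the gas phase. Treating the low modes after Grimme, we have a 20.9 kcal/mol barrier in free energy (low modes after Grimme, 1 atm) above the reactant at its lowest located minimum at ωB97M-V/def2-TZVP//B3LYP-D3(BJ)/def2-SVP in the gas phase. The standard state of a free energy for dissolved species is the fixed reference concentration at which each species is counted. On the molar footing, the harmonic treatment stands at a 20.7 kcal/mol barrier in free energy (harmonic, 1 M) above the reactant at its lowest located minimum at ωB97M-V/def2-TZVP//B3LYP-D3(BJ)/def2-SVP in the gas phase. The Grimme treatment there gives a 20.9 kcal/mol barrier in free energy (low modes after Grimme, 1 M) above the reactant at its lowest located minimum at ωB97M-V/def2-TZVP//B3LYP-D3(BJ)/def2-SVP in the gas phase.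

Next we keep the geometries and change the method. On the geometries optimised at B3LYP-D3(BJ)/def2-SVP, the saddle point's and those of the minima on both sides, the barrier in electronic energy above the reactant at its lowest located minimum in the gas phase comes to 18.4 kcal/mol at B3LYP-D3(BJ)/def2-SVP, 21.0 kcal/mol at PBE0-D3(BJ)/def2-TZVP, 22.7 kcal/mol at ωB97X-D/def2-SVP, 25.0 kcal/mol at ωB97X-D/def2-TZVP and 24.7 kcal/mol at ωB97M-V/def2-TZVP. Taking the pairs one at a time, set against B3LYP-D3(BJ)/def2-SVP, PBE0-D3(BJ)/def2-TZVP//B3LYP-D3(BJ)/def2-SVP raises the barrier, counted from the reactant at its lowest located minimum, by 2.6 kcal/mol, both in electronic energy in the gas phase. In the same way, set against B3LYP-D3(BJ)/def2-SVP, ωB97X-D/def2-SVP//B3LYP-D3(BJ)/def2-SVP raises the barrier, counted from the reactant at its lowest located minimum, by 4.3 kcal/mol, both in electronic energy in the gas phase. Our third pair has it that set against B3LYP-D3(BJ)/def2-SVP, ωB97X-D/def2-TZVP//B3LYP-D3(BJ)/def2-SVP raises the barrier, counted from the reactant at its lowest located minimum, by 6.6 kcal/mol, both in electronic energy in the gas phase.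

Last, we surround the molecule with a continuum. Here, going from the gas phase to a conductor-like polarizable continuum model of acetonitrile at B3LYP-D3(BJ)/def2-SVP, in electronic energy, raises the barrier, counted from the reactant at its lowest located minimum, by 1.3 kcal/mol. Staying with that solvent, going from the gas phase to the SMD (solvation model based on density) continuum model of acetonitrile at B3LYP-D3(BJ)/def2-SVP, in electronic energy, moves the barrier, counted from the reactant at its lowest located minimum, by 0.6 kcal/mol, which counts as about the same. Turning to the other solvent, going from the gas phase to a conductor-like polarizable continuum model of toluene at B3LYP-D3(BJ)/def2-SVP, in electronic energy, moves the barrier, counted from the reactant at its lowest located minimum, by 0.6 kcal/mol, which counts as about the same. With its second model, going from the gas phase to the SMD (solvation model based on density) continuum model of toluene at B3LYP-D3(BJ)/def2-SVP, in electronic energy, moves the barrier, counted from the reactant at its lowest located minimum, by 0.4 kcal/mol, which counts as about the same.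

Where does the step lead? We find a reaction energy of -3.6 kcal/mol in electronic energy between the minima at the two ends of the path at ωB97M-V/def2-TZVP//B3LYP-D3(BJ)/def2-SVP in the gas phase. The starting method has a reaction energy of -6.6 kcal/mol in electronic energy between the minima at the two ends of the path at B3LYP-D3(BJ)/def2-SVP in the gas phase. The calculation adds a reaction energy of 1.9 kcal/mol in electronic energy between the separate, relaxed molecules of the two sides at ωB97M-V/def2-TZVP//B3LYP-D3(BJ)/def2-SVP in the gas phase. The blind forecast of -8.0 kcal/mol for the reaction energy in electronic energy between the separate, relaxed molecules of the two sides at ωB97M-V/def2-TZVP//B3LYP-D3(BJ)/def2-SVP in the gas phase was 9.9 kcal/mol too low.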